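`CC(C)(C)[C:7](=[O:3])[N-:9][N+:4]#[C:5]c1ccc(C#N)cc1`

Start with the groups around the atoms that react. The carbonyl carbon C7 carries a tert-butyl group and is bonded to O3 and to the negatively charged N9. Next to N9 stands the positively charged N4, triply bonded to C5, and C5 carries a benzene ring with a cyano group on the opposite side of that ring. The step as drawn is `CC(C)(C)[C:7](=[O:3])[N-:9][N+:4]#[C:5]c1ccc(C#N)cc1>>CC(C)(C)[c:7]1[o:3][c:5](-c2ccc(C#N)cc2)[n:4][n:9]1`. The step drawn here, read from left to right, is a ring closure of an N-acyl nitrile imine to a 1,3,4-oxadiazole.

The drawing has one new bond, C5-O3, which joins the carbonyl oxygen to the carbon at the other end of the chain. N9-C7 gains double-bond character, N4-C5 drops from a triple to a double bond and C7-O3 drops to a single bond in the same step. The product is a five-membered ring holding one oxygen and two nitrogens, and it carries no formal charges.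

Two things are open to a chemist holding this compound. How high is the barrier to the closure? And which number is "the barrier" once thermal terms come into it?

For the numbers, unless something else is named, an energy here is an electronic energy at ωB97M-V/def2-TZVP on geometries from B3LYP-D3(BJ)/def2-SVP in the gas phase and a barrier is counted from the reactant at its lowest located minimum. The closure has a barrier of 4.6 kcal/mol above the reactant at its lowest located minimum, in electronic energy at ωB97M-V/def2-TZVP//B3LYP-D3(BJ)/def2-SVP in the gas phase. Next comes a barrier of 4.2 kcal/mol above the reactant at its lowest located minimum, in electronic energy with zero-point energy at ωB97M-V/def2-TZVP//B3LYP-D3(BJ)/def2-SVP in the gas phase. Moving on to enthalpy, the saddle point has a barrier of 3.6 kcal/mol above the reactant at its lowest located minimum, in enthalpy at ωB97M-V/def2-TZVP//B3LYP-D3(BJ)/def2-SVP in the gas phase. The step then shows a barrier of 5.4 kcal/mol above the reactant at its lowest located minimum, in free energy (harmonic, 1 atm) at ωB97M-V/def2-TZVP//B3LYP-D3(BJ)/def2-SVP in the gas phase.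

The treatment of low modes after Grimme gives each vibration an entropy between that of a harmonic oscillator and that of a free rotor, closer to the rotor the softer the vibration, and it leaves zero-point energy and enthalpy harmonic. With that treatment the saddle point has a barrier of 5.0 kcal/mol above the reactant at its lowest located minimum, in free energy (low modes after Grimme, 1 atm) at ωB97M-V/def2-TZVP//B3LYP-D3(BJ)/def2-SVP in the gas phase.

The standard state is the last thing to change on this list of kinds. Here the closure has a barrier of 5.0 kcal/mol above the reactant at its lowest located minimum, in free energy (low modes after Grimme, 1 M) at ωB97M-V/def2-TZVP//B3LYP-D3(BJ)/def2-SVP in the gas phase. Its harmonic counterpart is a barrier of 5.4 kcal/mol above the reactant at its lowest located minimum, in free energy (harmonic, 1 M) at ωB97M-V/def2-TZVP//B3LYP-D3(BJ)/def2-SVP in the gas phase.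

Where does the step lead? The closure has a reaction energy of -43.8 kcal/mol between the minima at the two ends of the path, in electronic energy at ωB97M-V/def2-TZVP//B3LYP-D3(BJ)/def2-SVP in the gas phase. The step also shows a reaction energy of -33.5 kcal/mol between the minima at the two ends of the path, in electronic energy at B3LYP-D3(BJ)/def2-SVP in the gas phase.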